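The question: for the step `CC(C)O[C:3](=[CH2:9])[N-:2][N+:6]#[C:8]c1ccccc1>>CC(C)O[C:3]1=[N:2][N:6]=[C:8](c2ccccc2)[CH2:9]1`, how high is the barrier at each of several levels of theory on one set of optimised geometries, and what shift does each level bring against the level of those geometries?

The one bond to be made is C8-C9, between the methylene end C9 and the carbon C8 that carries the phenyl ring. As drawn, no bond breaks outright. In the same step, C3-C9 drops to a single bond, N2-C3 rises to a double bond, and the triple bond C8-N6 becomes a double bond. The reactant carries a formal negative charge on N2 and a formal positive charge on N6; the product carries neither. The product is a five-membered ring of C3, N2, N6, C8 and C9, with the isopropoxy group on C3 and the phenyl ring on C8. The step drawn here, read from left to right, is a 1,5-electrocyclisation of an N-vinyl nitrile imine.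

The saddle point and the minima on both sides were optimised at B3LYP-D3(BJ)/def2-SVP, and every other level here is a single point on those geometries. What does each level give for the barrier and for the reaction energy, and what shift does each bring? Energies are given in electronic energy at B3LYP-D3(BJ)/def2-SVP in the gas phase, unless something else is named, and a barrier is counted from the reactant at its lowest located minimum.

Making the C8-C9 bond costs a barrier of 14.6 kcal/mol in electronic energy above the reactant at its lowest located minimum at B3LYP-D3(BJ)/def2-SVP in the gas phase. The first single point brings a barrier of 15.2 kcal/mol in electronic energy above the reactant at its lowest located minimum at PBE0-D3(BJ)/def2-SVP//B3LYP-D3(BJ)/def2-SVP in the gas phase. Two single points then share one functional on two basis sets. The first of this pair yields a barrier of 14.6 kcal/mol in electronic energy above the reactant at its lowest located minimum at ωB97X-D/def2-SVP//B3LYP-D3(BJ)/def2-SVP in the gas phase. The second of the pair yields a barrier of 14.1 kcal/mol in electronic energy above the reactant at its lowest located minimum at ωB97X-D/def2-TZVP//B3LYP-D3(BJ)/def2-SVP in the gas phase. Next in line stands a barrier of 16.8 kcal/mol in electronic energy above the reactant at its lowest located minimum at M06-2X/def2-TZVP//B3LYP-D3(BJ)/def2-SVP in the gas phase. The last single point returns a barrier of 11.7 kcal/mol in electronic energy above the reactant at its lowest located minimum at ωB97M-V/def2-TZVP//B3LYP-D3(BJ)/def2-SVP in the gas phase.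

Now the other end of the path, the closed five-membered ring. The geometry's own level returns a reaction energy in electronic energy between the separate, relaxed molecules of the two sides at B3LYP-D3(BJ)/def2-SVP in the gas phase that comes to -44.7 kcal/mol. The first single point brings a reaction energy in electronic energy between the separate, relaxed molecules of the two sides at PBE0-D3(BJ)/def2-SVP//B3LYP-D3(BJ)/def2-SVP in the gas phase that comes to -49.5 kcal/mol. The pair on one functional yields a reaction energy in electronic energy between the separate, relaxed molecules of the two sides at ωB97X-D/def2-SVP//B3LYP-D3(BJ)/def2-SVP in the gas phase that comes to -52.9 kcal/mol. Its second member yields a reaction energy in electronic energy between the separate, relaxed molecules of the two sides at ωB97X-D/def2-TZVP//B3LYP-D3(BJ)/def2-SVP in the gas phase that comes to -52.9 kcal/mol. Next in line stands a reaction energy in electronic energy between the separate, relaxed molecules of the two sides at M06-2X/def2-TZVP//B3LYP-D3(BJ)/def2-SVP in the gas phase that comes to -49.7 kcal/mol. The last single point returns a reaction energy in electronic energy between the separate, relaxed molecules of the two sides at ωB97M-V/def2-TZVP//B3LYP-D3(BJ)/def2-SVP in the gas phase that comes to -56.1 kcal/mol.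

That leaves the shifts of the barrier, taken level by level in the same order. To begin with, in electronic energy in the gas phase, the change from B3LYP-D3(BJ)/def2-SVP to PBE0-D3(BJ)/def2-SVP//B3LYP-D3(BJ)/def2-SVP moves the barrier, counted from the reactant at its lowest located minimum, by 0.6 kcal/mol, which counts as about the same. For the first of the pair, in electronic energy in the gas phase, the change from B3LYP-D3(BJ)/def2-SVP to ωB97X-D/def2-SVP//B3LYP-D3(BJ)/def2-SVP moves the barrier, counted from the reactant at its lowest located minimum, by 0.0 kcal/mol, which counts as about the same. For the second of the pair, in electronic energy in the gas phase, the change from B3LYP-D3(BJ)/def2-SVP to ωB97X-D/def2-TZVP//B3LYP-D3(BJ)/def2-SVP moves the barrier, counted from the reactant at its lowest located minimum, by 0.5 kcal/mol, which counts as about the same. Next, in electronic energy in the gas phase, the change from B3LYP-D3(BJ)/def2-SVP to M06-2X/def2-TZVP//B3LYP-D3(BJ)/def2-SVP raises the barrier, counted from the reactant at its lowest located minimum, by 2.2 kcal/mol. Finally, in electronic energy in the gas phase, the change from B3LYP-D3(BJ)/def2-SVP to ωB97M-V/def2-TZVP//B3LYP-D3(BJ)/def2-SVP lowers the barrier, counted from the reactant at its lowest located minimum, by 2.9 kcal/mol.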